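Which bonds change in this step, and what sits at its reacting atoms?

Let us read the groups off the drawing, one atom at a time: `C[N+:6](C)([O-:5])[CH2:4][C:2]#[C:7]C1CCCC1>>C[N:6](C)[O:5][C:7](C1CCCC1)=[C:2]=[CH2:4]`.

As drawn, from left to right, this step is a [2,3] shift of propargylamine N-oxides to O-allenyl hydroxylamines.

On the left stands `C[N+:6](C)([O-:5])[CH2:4][C:2]#[C:7]C1CCCC1`, a neutral molecule that carries two formal charges. N6 bears the positive charge and has four substituents: two methyl groups, the oxygen O5, which bears the negative charge, and the methylene carbon C4. C4 is bonded to C2, and C2 is joined by a triple bond to C7, which carries a cyclopentyl group. Neither C2 nor C7 carries a hydrogen. Along the chain N6, C4, C2, C7, the carbon C7 lies three bonds from N6.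

On the right stands `[CH2:4]=[C:2]=[C:7]([O:5][N:6](C)C)C1CCCC1`, which as drawn has no formal charges. Here O5 links N6 to C7, and C7, C2 and C4 make up the allene, with C4 as its methylene end.

C7-O5 is the new bond on the product side, and C4-N6 is gone. C2-C4, a single bond on the left, rises to a double bond. C7-C2 is a triple bond on the left and a double bond on the right.

A reaction energy is the difference between the reactant and the product, each at its lowest located minimum; electronic energies in the gas phase are used throughout; the two levels differ in how the energy is computed, not in the structures: the geometries are those of B3LYP-D3(BJ)/def2-SVP.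

For this step the calculation gives a reaction energy of -19.8 kcal/mol at B3LYP-D3(BJ)/def2-SVP and of -13.7 kcal/mol at B3LYP-D3(BJ)/def2-TZVP: a shift of +6.1 kcal/mol.

In this class, with 36 steps counted, the shift has a median of +4.8 kcal/mol, eight of ten from +4.1 kcal/mol to +6.2 kcal/mol; this step, one of those counted, lies inside that span.

As to a further step of the class, the estimate of the reaction energy at B3LYP-D3(BJ)/def2-TZVP is the value at B3LYP-D3(BJ)/def2-SVP plus 4.8 kcal/mol, allowing 1.4 kcal/mol, that span's farthest reach from its median; it is the shift's spread that the margin measures: how near either level comes to the true value is another matter.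

Worked on this step, -19.8 kcal/mol plus 4.8 kcal/mol makes -15.0 kcal/mol; the value computed at B3LYP-D3(BJ)/def2-TZVP is -13.7 kcal/mol, 1.3 kcal/mol away, inside the margin; the rule aside, 6.1 kcal/mol separates the value at B3LYP-D3(BJ)/def2-SVP from the value at B3LYP-D3(BJ)/def2-TZVP.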